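How does this bridged ether lose its two-carbon bridge, and how high is the climb?

Start with what sits where in the step as drawn, `C1COC([C:3]2=[CH:8][C@H:4]3O[C@@H:7]2[CH:6]=[CH:2]3)O1>>[CH:2]#[CH:6].C1COC([c:3]2[cH:7]o[cH:4][cH:8]2)O1`. On the left, C3 carries the one substituent of the bicycle, a cyclic acetal. That acetal is a five-membered ring with two oxygens in it. C3 is doubly bonded to C8, and it is singly bonded to C7. C8 holds a hydrogen and is singly bonded to C4. C4 and C7 are the two bridgeheads, each with one hydrogen, and a single ether oxygen links them. C2 sits on C4, C6 sits on C7, and C2 and C6 are joined by a double bond. So the acetal stands on the carbon next to bridgehead C7, while the neighbour of bridgehead C4 on that side is C8, which bears only hydrogen.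

Now read across to the right. The drawn products are the alkyne `C#C` and the furan `[cH:4]1[cH:8][c:3](C2OCCO2)[cH:7]o1`, and the furan still has its acetal on C3. The step drawn here, read from left to right, is a retro-Diels-Alder loss of an alkyne from a 7-oxanorbornadiene to a furan.

Which bonds are involved? Two bonds break: C7-C6 and C4-C2. C7-C3 and C8-C4 rise to double bonds, and C3-C8 drops to a single bond. C2-C6 becomes the triple bond of the alkyne. The ether oxygen stays on C4 and C7 and ends up as the ring oxygen of the furan.

What would one look for from the structures alone? Here I can retell how a forecaster reasoned with nothing but the drawing in hand. The forecaster expected a single smooth stage in which both bridge bonds would lengthen at once. It pictured electron density flowing into the new double bonds and into the triple bond. It expected no intermediate along the way. The forecaster reasoned that the furan would pay back only once both bonds were largely broken; it concluded that the transition state should be late. The forecaster thought the acetal on C3 would help accept the density shifting into C7-C3. It expected C7-C6 to run slightly ahead of C4-C2. The forecaster reasoned that losing the bridge should be a demanding process, and it judged that a weakly withdrawing acetal would do little to lower the barrier.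

Now to the calculation, and two conventions for what comes next. For the numbers, the level is B3LYP-D3(BJ)/def2-SVP in the gas phase and the energies are given in electronic energy, unless something else is named; a barrier is counted from the minimum at the reactant end of the path. Throughout, by bond order is meant the Wiberg bond order in the IAO basis, by charge the IAO charge.

Keep your eye on the two bridge bonds, C7-C6 and C4-C2, and on the energy beside them. Here they are at the opening of the stretch. 2% into the stretch of the path in which the bonds change, the electronic energy at B3LYP-D3(BJ)/def2-SVP in the gas phase stands at 5.0 kcal/mol above the minimum at the reactant end of the path; C7-C6 is 1.63 Å long (bond order 0.92), C4-C2 is 1.69 Å long (0.90).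

Next, look at the same two bonds in the middle of the stretch. 50% into that stretch the energy stands at 36.6 kcal/mol; C7-C6 is 2.10 Å long (bond order 0.43), C4-C2 is 2.19 Å long (0.40). The point at 50% of that stretch is not the path's end: its energy stands 27.8 kcal/mol above the minimum at the product end of the path. The step has an 8.8 kcal/mol reaction energy in electronic energy between the minima at the two ends of the path at B3LYP-D3(BJ)/def2-SVP in the gas phase.

Where on the path does the transition state lie? The transition state comes at 52% of the stretch of the path in which the bonds change. The blind forecast that the transition state would be late does not hold: judged by how far the bond changes have come, the transition state is central.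

Do C7-C6 and C4-C2 change together, or one after the other? Compare the place on the path at which each bond reaches its midpoint. C7-C6 is half changed at 47% of the stretch of the path in which the bonds change, and C4-C2 is half changed at 44% of that stretch. On the sequence, the blind forecast that C7-C6 would change before C4-C2 along the path stays open: the calculation does not settle it. As for the shape of the path, the forecast that the path would run in one stage holds: the path runs in one stage.

That leaves the second part of your question: how high is the climb? The calculation finds a barrier in electronic energy above the minimum at the reactant end of the path at B3LYP-D3(BJ)/def2-SVP in the gas phase that comes to 36.6 kcal/mol. Beside it stands a barrier in electronic energy above the minimum at the reactant end of the path at ωB97M-V/def2-TZVP//B3LYP-D3(BJ)/def2-SVP in the gas phase that comes to 41.9 kcal/mol. The blind forecast of 31.0 kcal/mol for the barrier in electronic energy above the minimum at the reactant end of the path at B3LYP-D3(BJ)/def2-SVP in the gas phase came out 5.6 kcal/mol too low.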